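Which bonds have to be made and which have to be broken, by atom label, in `O=[C:1]1CO[CH2:4][CH2:9]1>>O=[CH:1]CO[CH:4]=[CH2:9]`?

A class here gathers steps in which the same bonds change; in this step a carbon-hydrogen bond forms, a carbon-carbon bond breaks, a carbon-hydrogen bond breaks and a carbon-carbon single bond becomes a double bond; its fellow members are steps that start from one molecule, from two public data sets, recomputed here. Of a structure only the changing bonds, and which of them have an atom in common, decide on membership; 10 non-hydrogen atoms is the largest member's size.

What does the step start from? The reactant is a cyclic ketone, a ring of five atoms with one ring oxygen. The carbonyl carbon C1 is bonded to C9 and to an unlabelled methylene carbon, and that methylene carbon carries the ring oxygen. C4 bears the ring oxygen, C9 and two hydrogens, one of them H4. C9 is a methylene carbon.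

What happens at the named atoms? C1-H4 forms and C4-H4 breaks: H4 passes from C4 to C1. C1-C9 breaks, which opens the ring. C9-C4 rises to a double bond. At the saddle point the reacting atoms C1, H4, C4 and C9 form a ring of four atoms.

What is new in the product? It is an open chain with two new end groups. C1 now bears the former H4 and is an aldehyde carbon. C4 bears the oxygen and one hydrogen, and C9 is a terminal methylene carbon, which makes this end a vinyl ether.

Barriers from the minimum at the reactant end of the path, in electronic energy, in the gas phase, on geometries optimised at B3LYP-D3(BJ)/def2-SVP.

The barrier of this step: 82.7 kcal/mol at M06-2X/def2-TZVP; 81.7 kcal/mol at ωB97M-V/def2-TZVP; the move, -1.0 kcal/mol.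

The class's own record, 309 steps computed alike: a median move of +0.2 kcal/mol, eight of ten from -1.6 kcal/mol to +1.3 kcal/mol: this step lies inside that span.

A small median move, +0.2 kcal/mol: the allowance is what to mind; the barrier at ωB97M-V/def2-TZVP of a next step computed alike is estimated by its barrier at M06-2X/def2-TZVP with the class's median added, give or take 1.8 kcal/mol: of the steps counted, eight of ten or more bear that out.

Taken as it is, this step's barrier at M06-2X/def2-TZVP misses the one at ωB97M-V/def2-TZVP by 1.0 kcal/mol; adding the median gives 82.9 kcal/mol and leaves 1.2 kcal/mol: within the allowance; on this step the median added makes the miss larger, not smaller.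

This step belongs to the 309 steps counted.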